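Bonds to make and break in `[BH3-:8][NH3+:6].COC(C/[CH:1]=[N:4]/C)OC>>[BH2:8][NH2:6].COC(C[CH2:1][NH:4]C)OC`: H6-N4 and H8-C1 are new, H6-N6 and B8-H8 are gone. The step drawn here, read from left to right, is a transfer of two hydrogens from an amine borane to an imine. The left side holds two molecules. The amine borane `[BH3-:8][NH3+:6]` is one boron joined to one nitrogen: B8 with three hydrogens, H8 among them, and N6 with three hydrogens, H6 among them. B8 is drawn with a formal minus charge and N6 with a formal plus charge. The imine `C/[N:4]=[CH:1]/CC(OC)OC` has its double bond between C1 and N4. A methyl group stands on N4. C1 bears one hydrogen and a methylene group, and that methylene leads to a carbon with two methoxy groups and one hydrogen. The right side also holds two molecules. The first, `[BH2:8][NH2:6]`, is the amine borane stripped of H8 and H6: B8 with two hydrogens, N6 with two hydrogens, and neither atom drawn with a formal charge. The second, `C[NH:4][CH2:1]CC(OC)OC`, is the amine made from the imine. C1-N4 drops to a single bond. C1 carries two hydrogens, the former H8 being one, beside the methylene group; N4 carries the former H6 beside the methyl group and C1. The energies are electronic, in the gas phase; by reaction energy is meant the difference between the separate, relaxed molecules of the two sides; the geometries come from B3LYP-D3(BJ)/def2-SVP and stay the same at both levels. This step's reaction energy reads -30.6 kcal/mol at M06-2X/def2-TZVP and -29.2 kcal/mol at ωB97M-V/def2-TZVP; that is a shift of +1.4 kcal/mol. For this class (127 counted steps), shifts run from +0.8 kcal/mol to +1.6 kcal/mol in eight cases of ten, with a median of +1.2 kcal/mol; among those counted, this step lies inside that span. As to a further step of the class, add 1.2 kcal/mol to its reaction energy at M06-2X/def2-TZVP to estimate the one at ωB97M-V/def2-TZVP, give or take 0.4 kcal/mol, as far as that span reaches from the median; that margin is on the change of level alone. For this step the rule yields -30.6 kcal/mol plus 1.2 kcal/mol, that is -29.4 kcal/mol, against -29.2 kcal/mol at ωB97M-V/def2-TZVP, 0.2 kcal/mol away, inside the margin.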